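Which bonds have to break and which have to form in `C=CC[C@@H]1C[C@H:5]2[CH:1]=[C:9](C(=O)OC)[C@@H:2]1[O:8][C:7]2=O>>C=CC[C@@H]1C[CH:5]=[CH:1][C:9](C(=O)OC)=[CH:2]1.O=[C:7]=[O:8]`?

The step drawn here, read from left to right, is a retro-Diels-Alder loss of carbon dioxide from the bicyclic adduct of a 2-pyrone and an alkene.

The bonds to break are two: C5-C7 breaks, and C2-O8 breaks. No pair of atoms that is unbonded on the left is bonded on the right; what is new lies between atoms already joined. C5-C1 rises to a double bond, and C9-C2 rises to a double bond. C1-C9, the double bond of the left side, drops to a single bond. O8-C7 rises to a double bond.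

Now the molecules. On the left stands one, `C=CC[C@@H]1C[C@H:5]2[CH:1]=[C:9](C(=O)OC)[C@@H:2]1[O:8][C:7]2=O`, a bicycle whose bridgehead carbons are C5 and C2, each with one hydrogen. Three bridges of two atoms each join those carbons. One bridge is C1 and C9. C1 carries one hydrogen, and C9 carries the methyl ester group. Another bridge is the lactone: C7 stands on C5 and carries a carbonyl oxygen, and O8 stands on C2. The remaining bridge is all carbon: a methylene on C5, and on C2 a carbon that carries an allyl group and one hydrogen.

On the right stand two molecules. One is `C=CC[C@H]1C=C(C(=O)OC)C=CC1`, a six-membered carbon ring with two double bonds in it. The other is `O=[C:7]=[O:8]`, carbon dioxide, in which C7 stands between O8 and the former carbonyl oxygen.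

One set of geometries, optimised at B3LYP-D3(BJ)/def2-SVP, serves both levels; all energies are electronic energies in the gas phase; each reaction energy is taken between the separate, relaxed molecules of the two sides. This step's reaction energy reads -2.0 kcal/mol at M06-2X/def2-TZVP and -0.4 kcal/mol at ωB97M-V/def2-TZVP: a shift of +1.6 kcal/mol. In this class, with 384 steps counted, the same change of level shifts the reaction energy by +1.8 kcal/mol in the median, by +1.4 kcal/mol to +2.4 kcal/mol in eight of ten; this step is among those counted and lies inside that span. On a further step of the class, the reaction energy at ωB97M-V/def2-TZVP is estimated as the one at M06-2X/def2-TZVP plus 1.8 kcal/mol, usually to within 0.6 kcal/mol, that span's farthest reach from its median; such a margin covers the move from one level to the other and says nothing of the error left at the second. This step by the rule: -2.0 kcal/mol plus 1.8 kcal/mol comes to -0.2 kcal/mol, against -0.4 kcal/mol at ωB97M-V/def2-TZVP, 0.2 kcal/mol away, inside the margin.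

How often such an estimate holds was counted on some computed cases of the class; for further cases it may hold less often.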